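Which bonds change in this step, and what figure goes with it?

Let us read the drawing, `C/[N:5]=[CH:1]/[C:3](C(F)F)=[C:7](/C)[CH3:9]>>C[NH:5]/[CH:1]=[C:3](/C(F)F)[C:7](C)=[CH2:9]`, from its reacting atoms outward. A methyl group sits on N5, and C9 is one of two methyl carbons on C7, with H9 among its three hydrogens. C3, next along the chain, carries the difluoromethyl group, whose carbon holds two fluorine atoms and one hydrogen.

The step drawn here, read from left to right, is a [1,5] sigmatropic shift of hydrogen from a methyl group, cis to the imine carbon and facing the lone pair of nitrogen, to the nitrogen of a 1-azadiene, giving a dienamine.

The molecule on the left is an azadiene: the chain N5, C1, C3, C7, C9 has an imine unit at one end and a methyl carbon at the other. The molecule on the right is the dienamine, with N5 now an amine nitrogen bearing the former H9 and C9 a methylene end with two hydrogens. One bond is new on the product side, H9-N5, and one is gone, H9-C9. Along the chain the double bonds change place: C1-N5 drops to a single bond, C3-C1 rises to a double bond, C7-C3 drops to a single bond, and C9-C7 rises to a double bond.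

Each reaction energy is the difference between the reactant and the product, each at its lowest located minimum: what the product side has, less what the reactant side has; a single level serves throughout, B3LYP-D3(BJ)/def2-SVP in the gas phase, for geometries and harmonic frequencies too; in this class one molecule becomes another; free energies are for ideal gases at 298.15 K, each species at 1 atm. The correction of this step is +1.8 kcal/mol: its reaction energy is 1.4 kcal/mol in electronic energy and 3.2 kcal/mol in free energy. +1.2 kcal/mol is the entropy term by itself: with the count of molecules unchanged, translation carries over and rotation nearly so; beside the entropy term stands +0.6 kcal/mol of zero-point energy and thermal enthalpy. For the 14,077 computed steps of whatever class in which one molecule becomes another, the largest with 26 non-hydrogen atoms, the median correction is 0.0 kcal/mol, four in five from -1.7 kcal/mol to +2.8 kcal/mol; without a class to go by, the estimate is the electronic reaction energy itself, give or take 2.8 kcal/mol. Set apart as this class, 71 counted steps show a median correction of +1.2 kcal/mol, with +0.7 kcal/mol to +2.0 kcal/mol for four in five; this step lies inside that range. To estimate the reaction energy in free energy of a further step of this class, add 1.2 kcal/mol to its electronic reaction energy and allow 0.8 kcal/mol, that range's farthest reach from its median; the margins told here describe the correction's spread, not the reaction energy's accuracy. Worked on this step, the rule by the count of molecules keeps 1.4 kcal/mol; computed: 3.2 kcal/mol; 1.8 kcal/mol apart, inside the count's margin of 2.8 kcal/mol. With the class known, 1.4 kcal/mol plus 1.2 kcal/mol comes to 2.6 kcal/mol, which leaves 0.6 kcal/mol to the computed 3.2 kcal/mol, inside the class's margin of 0.8 kcal/mol; on this step the class's rule is the closer of the two.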